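`CCO[C:1]1=[CH:6][C@@H:3]2O[C@H:9]1[CH:5]=[CH:2]2`

What sits on the atoms of this bicycle? An ethoxy group sits on C1, which is doubly bonded to C6, and C6 carries one hydrogen. C3 and C9 are the two bridgeheads; each carries one hydrogen, and a single oxygen atom bridges them. C9 is bonded directly to C1, so the carbon with the ethoxy group stands next to one bridgehead, and C6 stands next to the other. The other double bond, C5-C2, bears no substituent: each of its carbons carries one hydrogen. C5 is attached to C9, and C2 is attached to C3.

What does the step do to this skeleton? As drawn, it is `CCO[C:1]1=[CH:6][C@@H:3]2O[C@H:9]1[CH:5]=[CH:2]2>>CCO[c:1]1[cH:6][cH:3]o[cH:9]1.[CH:2]#[CH:5]`. C3-C2 and C9-C5 break, and no new bond forms between separate atoms. The two carbons C5 and C2 leave with their hydrogens as acetylene, `C#C`. C1, C6, C3, the bridging oxygen and C9 already make up a five-membered ring in the bicycle, and that ring stays whole as the furan `CCOc1ccoc1`.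

What happens inside the ring that stays? C3 and C9 each lose one carbon neighbour, and the furan as drawn has its double bonds at C3-C6 and C1-C9. C6-C1 drops to a single bond, and C5-C2 rises to a triple bond. The ethoxy group stays on C1. Read from right to left, the step is a cycloaddition of acetylene across C3 and C9 of the furan.

How high is the barrier to breaking C3-C2 and C9-C5?

No structure was relaxed in a solvent: each number there rests on single points at the gas-phase geometries and is set against the gas phase; energies are electronic, at B3LYP-D3(BJ)/def2-SVP, the barrier counted from the minimum at the reactant end of the path; 0.5 kcal/mol or less counts as about the same. The calculation finds a barrier of 38.8 kcal/mol in the gas phase. In the conductor-like model acetonitrile raises the barrier by 0.1 kcal/mol and toluene raises it by 0.1 kcal/mol: both count as about the same as in the gas phase. In SMD acetonitrile raises the barrier by 1.2 kcal/mol and toluene raises it by 1.6 kcal/mol. For toluene SMD leaves the barrier 1.5 kcal/mol above the conductor-like model's, the larger of the two gaps between the models.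

The charges are IAO charges. The labelled atoms are the six carbons C1, C6, C3, C2, C5 and C9 as drawn: at them C3-C2 and C9-C5 break, C3-C6 and C1-C9 rise to double bonds, C6-C1 drops to a single bond and C5-C2 rises to a triple bond. Signs aside, the labelled atoms bear about as much charge at the transition state as at the reactant end of the path. Take 100 steps computed alike whose labelled atoms bear about as much charge, signs aside, at the transition state: acetonitrile in the conductor-like model lowers the barrier in 48 of them, leaves it about the same in 35 and raises it in 17; this step is among the 35 with about the same barrier; in SMD acetonitrile raises this step's barrier.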